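`Fc1ccccc1[C:3]#[N+:1][S-:7].CO[C:4]#[CH:5]`

Start with the left-hand partner: C3 carries an ortho-fluorophenyl group and is triple-bonded to N1, and N1, with a formal positive charge, holds S7, with a formal negative charge. On the right-hand partner, C4 carries a methoxy group and C5 carries one hydrogen, with a triple bond between those two carbons. Drawn out, the step is `Fc1ccccc1[C:3]#[N+:1][S-:7].CO[C:4]#[CH:5]>>CO[c:4]1[s:7][n:1][c:3](-c2ccccc2F)[cH:5]1`. As drawn, from left to right, this step is a 1,3-dipolar cycloaddition of a nitrile sulfide to an alkyne. The new bonds are C3-C5 and S7-C4. The product holds a five-membered ring with sulfur and nitrogen side by side. The fluorophenyl group and the methoxy group both stay on that ring, and one hydrogen stays on it as well.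

From the structures one would expect a fragile partner on the left. The forecaster reasoned that the nitrogen-sulfur link was weak and the dipole high in energy, so the barrier should be low. The forecaster judged the two partners well matched in polarity, and it thought this match would ease the climb further. The forecaster reasoned that two high-energy pi bonds would be traded for two sigma bonds plus the new ring, so the step should release a great deal of energy.

How high is the climb, and which energy does one quote for it? What follows is electronic energy at ωB97M-V/def2-TZVP on geometries from B3LYP-D3(BJ)/def2-SVP in the gas phase wherever nothing else is named, with each barrier counted from the separated molecules. The calculation arrives at a barrier in electronic energy above the separated molecules at ωB97M-V/def2-TZVP//B3LYP-D3(BJ)/def2-SVP in the gas phase that comes to 10.9 kcal/mol. As to that height, the blind forecast of 9.0 kcal/mol for the barrier in electronic energy above the separated molecules at ωB97M-V/def2-TZVP//B3LYP-D3(BJ)/def2-SVP in the gas phase came out 1.9 kcal/mol too low, which counts as a hit.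

This is the bare figure, and a chemist reading it wants the other kinds of energy, one at a time. Zero-point energy comes in next, with a barrier in electronic energy with zero-point energy above the separated molecules at ωB97M-V/def2-TZVP//B3LYP-D3(BJ)/def2-SVP in the gas phase that comes to 11.2 kcal/mol. Enthalpy follows, as a barrier in enthalpy above the separated molecules at ωB97M-V/def2-TZVP//B3LYP-D3(BJ)/def2-SVP in the gas phase that comes to 11.1 kcal/mol. The free energy of activation is the enthalpy of activation minus temperature times the entropy of activation, the quantity a rate depends on. The harmonic treatment gives a barrier in free energy (harmonic, 1 atm) above the separated molecules at ωB97M-V/def2-TZVP//B3LYP-D3(BJ)/def2-SVP in the gas phase that comes to 22.9 kcal/mol. Here going from electronic energy to free energy (harmonic, 1 atm) at B3LYP-D3(BJ)/def2-SVP in the gas phase raises the barrier, counted from the separated molecules, by 11.9 kcal/mol. Low modes are the next thing to treat, and the calculation reports a barrier in free energy (low modes after Grimme, 1 atm) above the separated molecules at ωB97M-V/def2-TZVP//B3LYP-D3(BJ)/def2-SVP in the gas phase that comes to 23.9 kcal/mol. Changing the standard state brings a barrier in free energy (harmonic, 1 M) above the separated molecules at ωB97M-V/def2-TZVP//B3LYP-D3(BJ)/def2-SVP in the gas phase that comes to 21.0 kcal/mol and a barrier in free energy (low modes after Grimme, 1 M) above the separated molecules at ωB97M-V/def2-TZVP//B3LYP-D3(BJ)/def2-SVP in the gas phase that comes to 22.0 kcal/mol.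

Where the step leads is the remaining question. The path ends with a reaction energy in electronic energy between the minima at the two ends of the path at ωB97M-V/def2-TZVP//B3LYP-D3(BJ)/def2-SVP in the gas phase that comes to -85.5 kcal/mol. The same path also shows a reaction energy in electronic energy between the minima at the two ends of the path at B3LYP-D3(BJ)/def2-SVP in the gas phase that comes to -75.8 kcal/mol. The relaxed molecules give a reaction energy in electronic energy between the separate, relaxed molecules of the two sides at ωB97M-V/def2-TZVP//B3LYP-D3(BJ)/def2-SVP in the gas phase that comes to -93.8 kcal/mol. The blind forecast of -72.0 kcal/mol for the reaction energy in electronic energy between the separate, relaxed molecules of the two sides at ωB97M-V/def2-TZVP//B3LYP-D3(BJ)/def2-SVP in the gas phase came out 21.8 kcal/mol too high.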